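`C[N:5]([CH3:9])[CH2:6][N:4](C)C`

Each of the two nitrogen atoms of bis(dimethylamino)methane, N4 and N5, bears two methyl groups, and the methylene carbon C6 links them: `C[N:5]([CH3:9])[CH2:6][N:4](C)C>>C[N:5]=[CH2:6].C[N:4](C)[CH3:9]`. This step is classed by the bonds that change in it: a carbon-nitrogen bond forms, two carbon-nitrogen bonds break and a carbon-nitrogen single bond becomes a double bond; the other members are steps that start from one molecule, taken from a public data set and computed anew, that share this pattern. Membership goes by the changing bonds and by which of them share an atom, not by what else the molecule bears; the largest member has 10 non-hydrogen atoms. The reactant is one neutral open-chain molecule with single bonds throughout. One of the methyl groups on N5 is C9, the methyl carbon that reacts. C6 bears two hydrogens and stands next to both nitrogens, whereas C9 bears three hydrogens and is bonded to N5 alone. The chain of reacting atoms runs from N4 through C6 and N5 to C9. In the step the C9-N5 bond breaks and the C9-N4 bond forms. The C6-N4 bond breaks, and the C6-N5 bond rises to a double bond. At the saddle point the reacting atoms C9, N5, C6 and N4 form a ring of four atoms. The products are two molecules. In the imine, N5 bears C6 by the new double bond and has one methyl group, and C6 is a methylene end; in trimethylamine, N4 bears C9 by its new bond as the third methyl group. The two barriers told here count from the minimum at the reactant end of the path; in this class one molecule passes through the saddle point; all at B3LYP-D3(BJ)/def2-SVP in the gas phase, the geometries and harmonic frequencies too. To the electronic barrier is added the change in zero-point energy, the energy that a molecule's vibrations keep even at absolute zero. In electronic energy the barrier is 86.7 kcal/mol, with zero-point energy 83.5 kcal/mol: this step's correction comes to -3.2 kcal/mol. Among 156 steps of this class the correction runs from -3.6 kcal/mol to -1.6 kcal/mol in four cases of five, with -2.5 kcal/mol as its median; the step told here lies inside that range. An estimate for a further step of the class: its electronic barrier with 2.5 kcal/mol taken off, give or take 1.1 kcal/mol; at least four counted steps in five bear that out. Applied here the rule yields 84.2 kcal/mol, the calculation 83.5 kcal/mol; that leaves 0.7 kcal/mol, which is inside the margin.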